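Read the groups off the drawing, `C=[CH:5][N:2]=O.[H]/[N:9]=[CH:3]/N>>C=[CH:5][NH:9][CH:3](N)[N:2]=O`: C5 is the inner carbon of a vinyl group and carries one hydrogen, N2 carries the oxygen of a nitroso group, C3 carries one hydrogen and an amino group, and N9 carries a hydrogen of its own. The steps classed with this one are steps that start from two molecules, taken from a public data set and computed anew; they share one pattern of bonds with it: two carbon-nitrogen bonds form, a carbon-nitrogen bond breaks and a carbon-nitrogen double bond becomes a single bond. The class takes in which changing bonds share an atom and leaves out all else in a structure; in size the members go up to 10 non-hydrogen atoms.

What are the two molecules? The left one is nitrosoethene, where the vinyl group and the nitroso group meet at a single bond between C5 and N2. The right one is formamidine, where C3 holds a double bond to the imine nitrogen N9 and a single bond to the amino nitrogen. Which bonds change? C5-N2 breaks, and that parts the vinyl group from the nitroso group. The C3-N2 bond forms between the amidine carbon and the nitroso nitrogen. The N9-C5 bond forms between the imine nitrogen and the vinyl carbon. C3-N9 drops to a single bond. Where do these changes meet? At the saddle point the reacting atoms form a ring of four atoms: N2, C5, N9 and C3. And what is new in the product? The vinyl group now stands on N9, an amine nitrogen bearing one hydrogen and bonded to C3. The nitroso group now stands on C3, a saturated carbon that also bears a hydrogen and the amino group.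

One level throughout, B3LYP-D3(BJ)/def2-SVP, geometries and harmonic frequencies included; 298.15 K, ideal gases at 1 atm each; in this class two molecules meet at the saddle point; each barrier is taken from the separated molecules. A Gibbs free energy of activation adds to the electronic barrier the changes in zero-point energy, thermal enthalpy and, times minus the temperature, entropy. In free energy the barrier of this step reads 59.9 kcal/mol, in electronic energy 47.5 kcal/mol: they differ by the correction, +12.4 kcal/mol. The entropy term alone comes to +12.7 kcal/mol: at the saddle point two molecules move as one unit, and free motion has turned into vibration. Counted over 102 of the class's steps, the correction has a median of +13.9 kcal/mol; the middle four fifths reach from +12.0 kcal/mol to +15.1 kcal/mol; the step told here lies inside that range. On a further step of the class add 13.9 kcal/mol to the electronic barrier and keep a margin of 1.9 kcal/mol: that held in at least four of five counted steps. Here: 61.4 kcal/mol by the sum, 59.9 kcal/mol by the calculation: 1.5 kcal/mol apart, inside the margin. With the geometries unchanged, a better level, ωB97M-V/def2-TZVP, gives this step an electronic barrier of 56.7 kcal/mol.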